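In `CC(C)(C)O[C:1]1=[C:2](C(F)(F)F)[CH2:6][S:9](=O)(=O)[CH2:5]1>>CC(C)(C)O[C:1]([C:2](C(F)(F)F)=[CH2:6])=[CH2:5].O=[S:9]=O` the bonds that have to break are C6-S9 and C5-S9, the two that hold the sulfur atom S9 in the ring. No bond forms between atoms that were unbonded in the reactant. What happens at the carbon atoms is a change of bond order: C6-C2 rises to a double bond, C1-C5 rises to a double bond, and C2-C1 drops to a single bond.

The reactant, `CC(C)(C)O[C:1]1=[C:2](C(F)(F)F)[CH2:6][S:9](=O)(=O)[CH2:5]1`, is a five-membered ring of four carbon atoms and one sulfur atom. S9 carries two oxygen atoms, each doubly bonded, and its two ring neighbours are the methylene carbons C5 and C6. The other two ring atoms, C1 and C2, share the ring's carbon-carbon double bond, with C5 attached to C1 and C6 attached to C2. C1 bears a tert-butoxy group through its oxygen atom, and C2 bears a trifluoromethyl group. Neither group stands on a bond that breaks, and both stay on their carbons throughout.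

With C6-S9 and C5-S9 broken, the ring is open and S9 departs with its two oxygen atoms as `O=S=O`. The four carbon atoms stay bonded in one chain, C5, C1, C2, C6, and that chain is the diene `[CH2:5]=[C:1](OC(C)(C)C)[C:2](=[CH2:6])C(F)(F)F`. Its two double bonds are C1-C5 and C6-C2, joined by C2-C1, and its two ends are the former methylene carbons, now bare of sulfur. The step therefore turns one molecule into two. What the structures leave open is the height of the barrier to this loss of sulfur dioxide.

Energies are electronic, at B3LYP-D3(BJ)/def2-SVP; the barrier is counted from the minimum at the reactant end of the path; each number in a solvent rests on single points at the gas-phase geometries and is set against the gas phase; 0.5 kcal/mol or less counts as about the same. For the departure of S9 with its oxygen atoms the calculation gives a barrier of 19.7 kcal/mol in the gas phase. In the conductor-like model acetonitrile raises the barrier by 0.3 kcal/mol and toluene raises it by 0.3 kcal/mol: both count as about the same as in the gas phase. In SMD acetonitrile raises the barrier by 0.5 kcal/mol and toluene raises it by 0.5 kcal/mol: both count as about the same as in the gas phase. Which of the two continuum models is used, the conductor-like one or SMD, moves the barrier by no more than 0.5 kcal/mol for either solvent. The charges are IAO charges. The labelled atoms are the ring atoms S9, C1, C2, C5 and C6 as drawn: C6-S9 and C5-S9 break, C6-C2 and C1-C5 rise to double bonds, and C2-C1 drops to a single bond. The labelled atoms bear 0.58 e less charge, whatever its sign, at the transition state than at the reactant end of the path. Of every 100 steps computed alike whose labelled atoms bear over 0.10 e less charge, signs aside, at the transition state, acetonitrile in the conductor-like model lowers the barrier in 31, leaves it about the same in 37 and raises it in 32: this step is one of the 37 with about the same barrier; in SMD acetonitrile leaves this step's barrier about the same. B3LYP-D3(BJ)/def2-SVP puts this step's gas-phase barrier too low: on the same geometries ωB97M-V/def2-TZVP gives 33.8 kcal/mol.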